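Start with what the drawing of `CC(=O)[N-:9][N+:6](C)=[CH2:1]` can vouch for. N9 carries the formal negative charge and an acetyl group. Its neighbour N6 carries the formal positive charge, a methyl group and the double bond to the methylene end C1. In `CC(=O)O[CH:5]=[CH2:7]` the double bond joins C5, which bears the acetoxy oxygen, to the unsubstituted methylene end C7. What has to change can be read off as well: C1-C7 forms and N9-C5 forms, while C1-N6 drops to a single bond and C7-C5 drops to a single bond. The product `CC(=O)O[C@H:5]1[CH2:7][CH2:1][N:6](C)[N:9]1C(C)=O` has a five-membered ring of C5, N9, N6, C1 and C7.

The drawing gives no energy, so what has to be known comes from the calculation. The exo saddle point and the minima on both sides were optimised at B3LYP-D3(BJ)/def2-SVP in the gas phase, and every other level here is a single point on those geometries. A sceptic then has three questions. How high is the barrier at the level of the geometry? What does each other level give for this saddle point? How far does each of those figures stand from the first one?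

Take the first question. Unless something else is named, an energy here is an electronic energy at B3LYP-D3(BJ)/def2-SVP in the gas phase, and a barrier is counted from the separated molecules. For this step the calculation arrives at a barrier in electronic energy above the separated molecules at B3LYP-D3(BJ)/def2-SVP in the gas phase that comes to 4.3 kcal/mol. Now the other levels, one functional after another and one basis set after another. The first single point gives a barrier in electronic energy above the separated molecules at B3LYP/6-31G(d)//B3LYP-D3(BJ)/def2-SVP in the gas phase that comes to 14.6 kcal/mol. The second gives a barrier in electronic energy above the separated molecules at B3LYP/def2-SVP//B3LYP-D3(BJ)/def2-SVP in the gas phase that comes to 14.1 kcal/mol. The third gives a barrier in electronic energy above the separated molecules at PBE0-D3(BJ)/def2-SVP//B3LYP-D3(BJ)/def2-SVP in the gas phase that comes to 3.4 kcal/mol. The fourth gives a barrier in electronic energy above the separated molecules at PBE0-D3(BJ)/def2-TZVP//B3LYP-D3(BJ)/def2-SVP in the gas phase that comes to 8.1 kcal/mol.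

A barrier is one number of the step, and the energy between its two sides is another, so the same questions go to that. The geometry's own level has a reaction energy in electronic energy between the separate, relaxed molecules of the two sides at B3LYP-D3(BJ)/def2-SVP in the gas phase that comes to -50.4 kcal/mol. The first single point brings a reaction energy in electronic energy between the separate, relaxed molecules of the two sides at B3LYP/6-31G(d)//B3LYP-D3(BJ)/def2-SVP in the gas phase that comes to -42.3 kcal/mol. The second brings a reaction energy in electronic energy between the separate, relaxed molecules of the two sides at B3LYP/def2-SVP//B3LYP-D3(BJ)/def2-SVP in the gas phase that comes to -42.3 kcal/mol. The third brings a reaction energy in electronic energy between the separate, relaxed molecules of the two sides at PBE0-D3(BJ)/def2-SVP//B3LYP-D3(BJ)/def2-SVP in the gas phase that comes to -59.3 kcal/mol. The fourth brings a reaction energy in electronic energy between the separate, relaxed molecules of the two sides at PBE0-D3(BJ)/def2-TZVP//B3LYP-D3(BJ)/def2-SVP in the gas phase that comes to -52.8 kcal/mol.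

That leaves the last question, how far each barrier stands from the one at the geometry's own level, taken in the same order. Set against B3LYP-D3(BJ)/def2-SVP, B3LYP/6-31G(d)//B3LYP-D3(BJ)/def2-SVP raises the barrier, counted from the separated molecules, by 10.3 kcal/mol, both in electronic energy in the gas phase. Next, set against B3LYP-D3(BJ)/def2-SVP, B3LYP/def2-SVP//B3LYP-D3(BJ)/def2-SVP raises the barrier, counted from the separated molecules, by 9.8 kcal/mol, both in electronic energy in the gas phase. Then, set against B3LYP-D3(BJ)/def2-SVP, PBE0-D3(BJ)/def2-SVP//B3LYP-D3(BJ)/def2-SVP moves the barrier, counted from the separated molecules, by 0.8 kcal/mol, which counts as about the same, both in electronic energy in the gas phase. Finally, set against B3LYP-D3(BJ)/def2-SVP, PBE0-D3(BJ)/def2-TZVP//B3LYP-D3(BJ)/def2-SVP raises the barrier, counted from the separated molecules, by 3.8 kcal/mol, both in electronic energy in the gas phase.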